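`C[Si](C)(C)[N:1]=[N+:9]=[N-:6].c1cc([C:5]#[CH:8])co1`

Five atoms make up the ring in which the bonds change: N1, N9 and N6 of the azide, C5 and C8 of the alkyne. The reaction as drawn is `C[Si](C)(C)[N:1]=[N+:9]=[N-:6].c1cc([C:5]#[CH:8])co1>>C[Si](C)(C)[n:1]1[n:9][n:6][cH:8][c:5]1-c1ccoc1`.

The step drawn here, read from left to right, is a 1,3-dipolar cycloaddition of an azide to an alkyne.

Two molecules stand on the left. In the azide, three nitrogens form an open chain: N1 carries the trimethylsilyl group, N9 stands in the middle with a formal positive charge, and N6 at the other end bears a formal negative charge. In the alkyne, C5 and C8 are joined by a triple bond. C5 carries the furan ring, attached through one of its ring carbons, and C8 carries a hydrogen.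

On the right, the nitrogen chain and the two alkyne carbons belong to one ring. N1 is bonded to C5 and N6 to C8, so the drawing has two new bonds, N1-C5 and N6-C8. The silicon stays on N1 and the furan ring stays on C5, which puts these two groups on neighbouring ring atoms. The hydrogen stays on C8.

The structures leave open where the transition state lies on the path, how high it stands, what N1-C5 and N6-C8 look like there, and what these two bonds look like at a point beyond it. For all that comes, energies are given in electronic energy at B3LYP-D3(BJ)/def2-SVP in the gas phase and a barrier is counted from the complex of the two partners, unless something else is named. In the same way, the bond orders are of Wiberg's kind, in the IAO basis.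

Where on the path does the transition state lie? The transition state comes at 31% of the stretch of the path in which the bonds change.

How high is the climb to it? The calculation gives a barrier of 23.5 kcal/mol above the complex of the two partners, in electronic energy at B3LYP-D3(BJ)/def2-SVP in the gas phase. Beside it stands a barrier of 27.2 kcal/mol above the complex of the two partners, in electronic energy at ωB97M-V/def2-TZVP//B3LYP-D3(BJ)/def2-SVP in the gas phase.

What do N1-C5 and N6-C8 look like at that saddle point? Once 31% of the stretch of the path in which the bonds change lies behind, the electronic energy at B3LYP-D3(BJ)/def2-SVP in the gas phase has come to 23.5 kcal/mol above the complex of the two partners; N1-C5 measures 2.23 Å (bond order 0.27), N6-C8 measures 2.06 Å (0.37).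

Is this place on the path early or late? Early or late is judged here by the bond orders: on average the two forming bonds have come 24% of their way at the transition state (early under 40%, late over 60%), which makes it early; the place on the way, in per cent of the stretch, is a second measure.

What do N1-C5 and N6-C8 look like at a point beyond the saddle? Once 98% of the stretch of the path in which the bonds change lies behind, the electronic energy at B3LYP-D3(BJ)/def2-SVP in the gas phase has come to 42.7 kcal/mol below the complex of the two partners; N1-C5 measures 1.50 Å (bond order 1.15), N6-C8 measures 1.39 Å (1.30).

From the point at 98% of that stretch the energy has 15.4 kcal/mol yet to fall to the minimum at the product end of the path. The step as a whole has a -58.1 kcal/mol reaction energy between the minima at the two ends of the path, in electronic energy at B3LYP-D3(BJ)/def2-SVP in the gas phase.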